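`CC/[N:8]=[C:1](\C1OCCO1)[N:4](C)[C:6](C)=O>>CC[N:8](/[C:1](C1OCCO1)=[N:4]/C)[C:6](C)=O`

`CC/[N:8]=[CH:1]/[N:4](C)[C:6](C)=O>>CC[N:8](/[CH:1]=[N:4]/C)[C:6](C)=O`

The two reactions shown share their class: either one, taken from left to right as drawn, is a 1,3-shift of an acyl group between the two nitrogens of an amidine.

One group separates the two structures: the 1,3-dioxolan-2-yl member has that ring on C1, and the hydrogen member has a hydrogen there. The ring is five-membered, with two oxygens and three carbons, and the carbon between the oxygens is its point of attachment. On the left-hand side of each reaction stands an amidine in which C1 is double-bonded to N8, the nitrogen carrying the ethyl group, and single-bonded to N4, the nitrogen carrying the methyl group. N4 also holds the acetyl group through its carbonyl carbon, C6. On the right-hand side of each reaction stands the isomer with the acetyl group on the other nitrogen. Both members change the same bonds. The right-hand side has a new bond, C6-N8, and C6-N4 is lost. N4-C1 rises to a double bond, and C1-N8 drops to a single bond. The changed group stands on C1 on both sides of each reaction: directly on an atom whose bonds change, and next to N4 and N8. C6 lies further off, with a nitrogen between it and C1 on either side.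

Lower means further towards the negative; at 1.0 kcal/mol or less apart, two reaction energies are too close to call; for both members the reaction energy is taken between the reactant and the product, each at its lowest located minimum, right-hand side less left-hand side; the four reaction energies are electronic energies, computed at B3LYP-D3(BJ)/def2-SVP; the structures of reactants and products were optimised once, in the gas phase, and both media use them.

For the reaction energy in the gas phase the calculation returns -1.5 kcal/mol for the 1,3-dioxolan-2-yl member and -0.1 kcal/mol for the hydrogen member; the difference comes to 1.4 kcal/mol, and the lower value belongs to the 1,3-dioxolan-2-yl member.

In a conductor-like polarizable continuum model of acetonitrile, -1.0 kcal/mol is computed as the reaction energy of the 1,3-dioxolan-2-yl member, -0.4 kcal/mol as that of the hydrogen member; neither is named as the lower, since 0.6 kcal/mol is too close to call.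

The hydrogen member's reaction energy less the 1,3-dioxolan-2-yl member's equals the energy of an exchange on paper, in which the hydrogen member's reaction runs forwards and the 1,3-dioxolan-2-yl member's backwards.

Putting the conductor-like model of acetonitrile in place of the gas phase shifts the 1,3-dioxolan-2-yl member's reaction energy by +0.5 kcal/mol and the hydrogen member's by -0.3 kcal/mol; that takes the difference from +1.4 kcal/mol to +0.6 kcal/mol: a change of 0.8 kcal/mol.

For this class the count runs over 68 pairs, which draw on 62 reactions: by size, reaction energies shift by 0.3 kcal/mol in the median and differences change by 0.6 kcal/mol; eight in ten differences change by no more than 1.2 kcal/mol; for the 41 pairs that can be ranked in the gas phase, the ranking in the conductor-like model of acetonitrile is the same in 36, reversed in none and too close to call in 5; this pair is part of that count.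

In the case of one more pair from this class, the difference in the gas phase is kept as the estimate in the conductor-like model of acetonitrile, with 1.2 kcal/mol either way covering eight cases out of ten; the lower member stays the lower in 36 of 41 pairs that can be ranked; here the difference is no steadier than a single reaction energy, whose median shift is 0.3 kcal/mol against 0.6 kcal/mol; what is measured is the change of medium, not the error of the continuum model.

For this pair the rule is off by 0.8 kcal/mol, a miss within the 1.2 kcal/mol that covers eight pairs in ten; and a ranking is possible in the gas phase (the 1,3-dioxolan-2-yl member lower) but not in the conductor-like model of acetonitrile.

How often such an estimate holds was counted on some computed cases of the class; for further cases it may hold less often.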